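`CC(=O)N(C)[c:4]1[c:8]([O:1][CH2:11][CH:3]=[CH2:9])cc[cH:2][cH:5]1`

The benzene ring of the reactant carries two neighbouring substituents: C8 bears the allyl ether oxygen O1, and C4 bears the nitrogen of a methylated acetamide group. O1 is bonded to the methylene carbon C11, which is joined through C3 to the terminal alkene carbon C9. The step is drawn as `CC(=O)N(C)[c:4]1[c:8]([O:1][CH2:11][CH:3]=[CH2:9])cc[cH:2][cH:5]1>>CC(=O)N(C)[C@:4]1([CH2:9][CH:3]=[CH2:11])[C:8](=[O:1])C=C[CH:2]=[CH:5]1`. The step drawn here, read from left to right, is a Claisen-type [3,3]-sigmatropic rearrangement of an allyl vinyl or allyl aryl ether, sulfide or amine. The bond C4-C9 forms and O1-C11 breaks, while C8-O1 and C11-C3 each rise to a double bond and C3-C9 drops to a single bond. C4 ends as a quaternary carbon bearing the nitrogen and the new allyl chain.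

From these structures one would expect several costs to stack up in the barrier. The forecaster reasoned that the ring would partly surrender its aromatic character at the transition state. A boat-shaped array would add torsional cost to that, and the new bond at the substituted carbon C4 should add more. The forecaster judged that a new carbon-oxygen double bond and a carbon-carbon single bond would nearly balance the bonds given up. The lost ring stabilisation and the quaternary centre should leave the product uphill.

The setting, unless another is named: electronic energy, ωB97M-V/def2-TZVP//B3LYP-D3(BJ)/def2-SVP, the gas phase, with a barrier measured from the reactant at its lowest located minimum. The path computed for this step runs through the boat saddle point. The calculation finds a 46.0 kcal/mol barrier in electronic energy above the reactant at its lowest located minimum at ωB97M-V/def2-TZVP//B3LYP-D3(BJ)/def2-SVP in the gas phase. The blind forecast of 37.0 kcal/mol for the barrier in electronic energy above the reactant at its lowest located minimum at ωB97M-V/def2-TZVP//B3LYP-D3(BJ)/def2-SVP in the gas phase came out 9.0 kcal/mol too low.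

The same saddle point can be quoted in other kinds of energy. Zero-point energy comes in next, with a 44.4 kcal/mol barrier in electronic energy with zero-point energy above the reactant at its lowest located minimum at ωB97M-V/def2-TZVP//B3LYP-D3(BJ)/def2-SVP in the gas phase. Enthalpy then brings a 44.0 kcal/mol barrier in enthalpy above the reactant at its lowest located minimum at ωB97M-V/def2-TZVP//B3LYP-D3(BJ)/def2-SVP in the gas phase. The free energy appears as a 46.6 kcal/mol barrier in free energy (harmonic, 1 atm) above the reactant at its lowest located minimum at ωB97M-V/def2-TZVP//B3LYP-D3(BJ)/def2-SVP in the gas phase. At B3LYP-D3(BJ)/def2-SVP in the gas phase, free energy (harmonic, 1 atm) in place of electronic energy moves the barrier, counted from the reactant at its lowest located minimum, by 0.6 kcal/mol: the two values count as about the same. Treating the low modes after Grimme yields a 45.6 kcal/mol barrier in free energy (low modes after Grimme, 1 atm) above the reactant at its lowest located minimum at ωB97M-V/def2-TZVP//B3LYP-D3(BJ)/def2-SVP in the gas phase.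

The standard state of a free energy for dissolved species is the reference concentration at which every species is taken to stand. On the molar scale the two free energies read as a 46.6 kcal/mol barrier in free energy (harmonic, 1 M) above the reactant at its lowest located minimum at ωB97M-V/def2-TZVP//B3LYP-D3(BJ)/def2-SVP in the gas phase and a 45.6 kcal/mol barrier in free energy (low modes after Grimme, 1 M) above the reactant at its lowest located minimum at ωB97M-V/def2-TZVP//B3LYP-D3(BJ)/def2-SVP in the gas phase.

The count also has a second starting point, and from there the climb comes out as a 42.8 kcal/mol barrier in electronic energy above the minimum at the reactant end of the path at ωB97M-V/def2-TZVP//B3LYP-D3(BJ)/def2-SVP in the gas phase.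

The step leads to the dienone. The calculation puts there a 14.3 kcal/mol reaction energy in electronic energy between the reactant and the product, each at its lowest located minimum at ωB97M-V/def2-TZVP//B3LYP-D3(BJ)/def2-SVP in the gas phase. The blind forecast of 6.0 kcal/mol for the reaction energy in electronic energy between the reactant and the product, each at its lowest located minimum at ωB97M-V/def2-TZVP//B3LYP-D3(BJ)/def2-SVP in the gas phase came out 8.3 kcal/mol too low. The path itself has a 12.7 kcal/mol reaction energy in electronic energy between the minima at the two ends of the path at ωB97M-V/def2-TZVP//B3LYP-D3(BJ)/def2-SVP in the gas phase. The geometry level yields a 14.7 kcal/mol reaction energy in electronic energy between the minima at the two ends of the path at B3LYP-D3(BJ)/def2-SVP in the gas phase.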